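The bonds to be made and broken are laid out by the atom labels in `C[C:5]#[N+:3][O-:8].C/[N:6]=[CH:1]/CC(F)F>>C[C:5]1=[N:3][O:8][C@H:1](CC(F)F)[N:6]1C`. As drawn, from left to right, this step is a 1,3-dipolar cycloaddition of a nitrile oxide to an imine. Two bonds form, C5-N6 and O8-C1, and no bond is lost outright as drawn. In the nitrile oxide `C[C:5]#[N+:3][O-:8]`, C5 carries a methyl group and is triply bonded to N3. N3 bears the formal positive charge, and O8, the terminal atom bonded to N3, bears the formal negative charge. In the imine `C/[N:6]=[CH:1]/CC(F)F`, the double bond joins N6 to C1. N6 carries a methyl group. C1 carries one hydrogen and a methylene group, and that methylene is attached to a difluoromethyl group. The two termini of the nitrile oxide, C5 and O8, meet the two ends of the imine in one definite pairing: carbon C5 with nitrogen N6, and oxygen O8 with carbon C1. At the saddle point the reacting atoms C1, N3, C5, N6 and O8 form a ring of five atoms. C5-N3 drops to a double bond, and N6-C1 drops to a single bond. The product `C[C:5]1=[N:3][O:8][C@H:1](CC(F)F)[N:6]1C` is a neutral five-membered ring with the new bonds C5-N6 and O8-C1, and the formal charges of the nitrile oxide are gone from it. N6 now bears three single bonds, to its methyl group, C5 and C1. C1 now bears O8, N6, its hydrogen and the fluorinated chain, and it is drawn as a stereocentre of one configuration.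

Geometries from B3LYP-D3(BJ)/def2-SVP; on them electronic energies in the gas phase, barriers from the separated molecules. 5.4 kcal/mol at B3LYP-D3(BJ)/def2-SVP, 9.7 kcal/mol at ωB97M-V/def2-TZVP: this step's barrier moves by +4.3 kcal/mol between the two. Of its class 50 steps are computed alike: for them that move has a median of +4.3 kcal/mol, and eight of ten lie between +3.3 kcal/mol and +5.4 kcal/mol: this step lies inside that span. The barrier at B3LYP-D3(BJ)/def2-SVP with the class's median added came within 1.1 kcal/mol of the barrier at ωB97M-V/def2-TZVP in eight of ten or more of these steps: allow for as much on a next step of the class. On this step itself 5.4 kcal/mol with the median added gives 9.7 kcal/mol, 0.0 kcal/mol from the 9.7 kcal/mol at ωB97M-V/def2-TZVP: within that allowance; with nothing added the two barriers lie 4.3 kcal/mol apart; this step is itself among the 50 steps counted.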